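Student: Given `C/[N:1]=[CH:5]/C.C[C:6](=O)[O:7]O>>C[N:1]([C:6](C)=O)[CH:5](C)[O:7]O`, which bonds have to be made and broken, and what does the calculation say about the barrier of this step?

Tutor: Sorted by what happens to the bonds, this step stands with steps that start from two molecules, from a public data set, recomputed alike, in which likewise a carbon-nitrogen bond forms, a carbon-oxygen bond forms, a carbon-oxygen bond breaks and a carbon-nitrogen double bond becomes a single bond. For the class it counts which bonds change and which of them share an atom, nothing else in the molecules; no member has more than 10 non-hydrogen atoms.

N1-C6 and C5-O7 have to be made, C6-O7 has to break, and C5-N1 drops to a single bond. The first molecule, `C/[N:1]=[CH:5]/C`, is an imine: N1 carries a methyl group and the double bond to C5, and C5 carries a methyl group and one hydrogen. The second, `C[C:6](=O)[O:7]O`, is peracetic acid: C6 is a carbonyl carbon that carries a methyl group, a doubly bonded oxygen and O7, and O7 is joined to a hydroxyl oxygen. At the saddle point the reacting atoms N1, C5, O7 and C6 form a ring of four atoms. In the product, `C[N:1]([C:6](C)=O)[CH:5](C)[O:7]O`, N1 is an amide nitrogen bearing the methyl group, the acetyl group built on C6, and C5, while C5 now bears O7 with its hydroxyl oxygen, beside its methyl group and its hydrogen.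

Barriers from the separated molecules, in electronic energy, in the gas phase, on geometries optimised at B3LYP-D3(BJ)/def2-SVP. At B3LYP-D3(BJ)/def2-SVP this step's barrier is 37.4 kcal/mol, at ωB97M-V/def2-TZVP 43.5 kcal/mol: a move by +6.1 kcal/mol. The class's own record, 70 steps computed alike: a median move of +4.3 kcal/mol, eight of ten from +2.3 kcal/mol to +7.9 kcal/mol: this step lies inside that span. For a next step computed alike expect the barrier at ωB97M-V/def2-TZVP within 3.6 kcal/mol of its barrier at B3LYP-D3(BJ)/def2-SVP plus the class's median: the sum lay that near in eight of ten or more of the steps counted. With nothing added this step's barriers at B3LYP-D3(BJ)/def2-SVP and at ωB97M-V/def2-TZVP lie 6.1 kcal/mol apart; with the median added the sum reads 41.7 kcal/mol and misses by 1.8 kcal/mol: within the allowance. This step belongs to the 70 steps counted.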